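"How does this oxygen-bridged bicycle come apart, and how high is each way out?" Good question, and we can start with nothing but the drawing.

The reactant is `Brc1ccc([C:5]2=[CH:1][C@@H:8]3O[C@H:2]2[CH:9]=[CH:7]3)cc1`. Its skeleton is a six-membered carbon ring with an oxygen bridging two opposite atoms. Those two atoms are the bridgeheads, C2 and C8, and each carries one hydrogen. Two double bonds span the bridgeheads. One lies between C5 and C1. C5 bears the para-bromophenyl group and is bonded to C2, while C1 bears a hydrogen and is bonded to C8. The other double bond lies between C9 and C7. Each of these two carbons bears only a hydrogen, with C9 bonded to C2 and C7 bonded to C8. So the aryl group stands right next to one bridgehead, and the second double bond has no substituent at all.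

Now you can see the fork. Each bridgehead keeps its oxygen and gives up one carbon-carbon bond, and the two double bonds offer a choice of which unit departs. On path 2, C8-C1 and C2-C5 break. The aryl-bearing unit departs as `C#Cc1ccc(Br)cc1`, and the remaining atoms close to the furan `c1ccoc1`. The whole change is `Brc1ccc([C:5]2=[CH:1][C@@H:8]3O[C@H:2]2[CH:9]=[CH:7]3)cc1>>Brc1ccc([C:5]#[CH:1])cc1.o1[cH:8][cH:7][cH:9][cH:2]1`. On path 1, C8-C7 and C2-C9 break. The bare unit departs as `C#C`, and the aryl group stays on C5 in the ring of `Brc1ccc(-c2ccoc2)cc1`. That change is `Brc1ccc([C:5]2=[CH:1][C@@H:8]3O[C@H:2]2[CH:9]=[CH:7]3)cc1>>Brc1ccc(-[c:5]2[cH:1][cH:8]o[cH:2]2)cc1.[CH:7]#[CH:9]`.

Before any number, let us hear what a forecaster expected from these structures alone. The forecaster reasoned that both paths would gain the same stabilization from the forming furan. The forecaster reasoned that the difference would then have to come from the aryl group. The forecaster pictured one breaking bond running ahead of the other with partial radical or charge character on the carbons of the leaving fragment. That character should sit on C5 on path 2 and spread into the attached aryl ring. The forecaster thought that this delocalization would lower the transition state. On path 1 the aryl group would stay in the new ring and should offer no special help to the breaking bonds. The forecaster expected that path 2 would have the lower barrier.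

For the energies that come next, the level is ωB97M-V/def2-TZVP//B3LYP-D3(BJ)/def2-SVP in the gas phase and the energies are given in electronic energy, unless something else is named; a barrier is counted from the reactant at its lowest located minimum. Now the two barriers: the blind forecast that path 2 would have the lower barrier does not hold: the barrier in electronic energy above the reactant at its lowest located minimum at ωB97M-V/def2-TZVP//B3LYP-D3(BJ)/def2-SVP in the gas phase on path 2, 41.8 kcal/mol, and that on path 1, 41.7 kcal/mol, are about the same.

Let us walk each path to its saddle point, beginning with path 2. C2-C5 at the transition state of path 2, 2.39 Å, is longer than C8-C1, 1.94 Å. To say how far each bond has come we need one convention: by bond order is meant the Wiberg bond order in the IAO basis, at B3LYP-D3(BJ)/def2-SVP. C8-C1 has made 47% of its change in bond order at the transition state of path 2, and C2-C5 has made 70% of its change in bond order. Put side by side, C2-C5 is further along than C8-C1 at the transition state of path 2.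

Turn now to path 1 and the two bonds to the bare unit. C2-C9 at the transition state of path 1, 2.10 Å, is shorter than C8-C7, 2.23 Å. In bond order, C8-C7 has made 63% of its change in bond order at the transition state of path 1, and C2-C9 has made 57% of its change in bond order.

What do the two saddle points look like in height, one against the other? The barrier in electronic energy above the reactant at its lowest located minimum at ωB97M-V/def2-TZVP//B3LYP-D3(BJ)/def2-SVP in the gas phase of path 1 and that of path 2 lie 0.1 kcal/mol apart, which counts as about the same. Path 1 and path 2 lie too close to name a winner.

Where does each transition state stand along its own path? The transition state is central in both paths.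

The product sides are a separate question, and they are worth a look as well. Setting the two sides against the reactant, the reaction energy in electronic energy between the separate, relaxed molecules of the two sides at ωB97M-V/def2-TZVP//B3LYP-D3(BJ)/def2-SVP in the gas phase on path 1, 16.4 kcal/mol, is higher than that on path 2, 14.1 kcal/mol.

Now put one further pair of barriers beside the first: the barrier in electronic energy above the reactant at its lowest located minimum at B3LYP-D3(BJ)/def2-SVP in the gas phase on path 1, 37.0 kcal/mol, is higher than that on path 2, 35.2 kcal/mol.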